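On the board we have `CC[C:3](=[O:4])/[CH:2]=[C:7](/C)[O:6][C:8](=O)C(F)F>>CC/[C:3]([O:4][C:8](=O)C(F)F)=[CH:2]/[C:7](C)=[O:6]`, the difluoromethyl member. The carbonyl carbon C8 sits on O6, and O6 sits on C7 at one end of the chain. At the other end, O4 is the ketone oxygen on C3. C8 crosses from one oxygen to the other: O4-C8 forms and O6-C8 breaks. As C8 crosses, the chain rewrites itself. O4-C3 drops to a single bond and C7-O6 rises to a double bond, while C2-C7 drops to a single bond and C3-C2 rises to a double bond. In the other member, `CC[C:3](=[O:4])/[CH:2]=[C:7](/C)[O:6][C:8](=O)c1ccc(Cl)cc1`, C8 carries a 4-chlorophenyl group and everything else is drawn alike. Our one change sits directly on C8, the atom that gains one bond and loses another.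

From the structures one would expect the difluoromethyl group to make C8 more electrophilic. The forecaster reasoned that O4 would then bond to C8 at a lower energy cost. The forecaster argued that the 4-chlorophenyl ring would conjugate with the carbonyl at C8 and that part of this stabilization would be lost once C8 went tetrahedral. It judged that the chlorine would do little to offset that loss. The forecaster expected the difluoromethyl member to have the lower barrier, and it guessed a size for the gap between the two.

Read every energy as electronic energy at ωB97M-V/def2-TZVP on geometries from B3LYP-D3(BJ)/def2-SVP in the gas phase unless the sentence names something else, and every barrier as measured from the reactant at its lowest located minimum. As to the order of the two members, the blind forecast that the difluoromethyl member would have the lower barrier holds: the barrier in electronic energy above the reactant at its lowest located minimum at ωB97M-V/def2-TZVP//B3LYP-D3(BJ)/def2-SVP in the gas phase for the 4-chlorophenyl member, 16.2 kcal/mol, is higher than that for the difluoromethyl member, 11.3 kcal/mol. The blind forecast of 4.0 kcal/mol for the gap by which the difluoromethyl member would lie below the other, both barriers taken in electronic energy above the reactant at its lowest located minimum at ωB97M-V/def2-TZVP//B3LYP-D3(BJ)/def2-SVP in the gas phase, came out 0.9 kcal/mol too small, which counts as a hit. With the group on C8 as our one change, the barrier in electronic energy above the reactant at its lowest located minimum at ωB97M-V/def2-TZVP//B3LYP-D3(BJ)/def2-SVP in the gas phase of the difluoromethyl member lies 4.9 kcal/mol below that of the 4-chlorophenyl member.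

Now each member's transition state, and for its bonds we note that the bond orders are of Wiberg's kind, in the IAO basis, at B3LYP-D3(BJ)/def2-SVP. We changed the group on C8. The next bond to ask about is O6-C8, the one that breaks. The share of its change in bond order that O6-C8 has made at the transition state of the 4-chlorophenyl member, 50%, is larger than that at the transition state of the difluoromethyl member, 44%. Now we turn to O4-C8, the new bond. The two members are about the same in the mean share of their change in bond order that the two forming and breaking bonds have made and the share of its change in bond order that O4-C8 has made, all at the transition state.

How evenly do the two bonds move in each member? The synchronicity at the transition state of the difluoromethyl member, 0.92, is smaller than that at the transition state of the 4-chlorophenyl member, 1.00. At the transition state of the 4-chlorophenyl member, O4-C8 and O6-C8 are about equally far along. The transition state is central in both members.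

Where does the step end? The reaction energy in electronic energy between the reactant and the product, each at its lowest located minimum at ωB97M-V/def2-TZVP//B3LYP-D3(BJ)/def2-SVP in the gas phase for the 4-chlorophenyl member, 0.4 kcal/mol, and that for the difluoromethyl member, 0.4 kcal/mol, are about the same.

We close on the barriers once more: the barrier in electronic energy above the reactant at its lowest located minimum at B3LYP-D3(BJ)/def2-SVP in the gas phase for the 4-chlorophenyl member, 15.4 kcal/mol, is higher than that for the difluoromethyl member, 10.5 kcal/mol.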